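How high is the barrier when this alcohol takes up the acetyl group, and how near can a forecast from the structures alone come?

Let us begin with the drawing, since everything else is reasoned from it: `Cc1c2c(cc(C(C)C)cc1=O)[C@](C)(O)C[C@@H]2[OH:3].CN(C)c1cc[n+:1]([C:2](C)=O)cc1.CC(C)C(=O)[O-:6]>>Cc1c2c(cc(C(C)C)cc1=O)[C@](C)(O)C[C@@H]2[O:3][C:2](C)=O.CC(C)C(=O)[OH:6].CN(C)c1cc[n:1]cc1`

The left side holds three species. The substrate carries two hydroxyl groups, and the labelled one is O3-H3. The acetyl dimethylaminopyridinium has its acetyl carbon C2 bonded to the ring nitrogen N1, and that nitrogen bears the positive charge. The isobutyrate bears its negative charge on O6. On the right, C2 is bonded to O3 in an ester, the former H3 is bonded to O6 in the acid, and N1 is a neutral ring nitrogen. So O3-C2 and H3-O6 form, while C2-N1 and O3-H3 break. As drawn, the step is an acyl transfer from an acyl pyridinium ion to an alcohol, with a carboxylate taking the proton.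

Before any number, consider a forecast. The forecaster had the drawings, the changing bonds, the method and the questions, but no number. The forecaster expected the carboxylate to lie against the cation and hold the hydroxyl group, giving a well-stabilised ion pair. It reasoned that the acyl carbon would be highly electrophilic. The main costs should be reorganising the ion pair and bending the acyl carbon towards a tetrahedral shape. The forecaster judged that these costs and the stabilised ion pair would fix the barrier.

The forecaster expected substantial tetrahedral character at C2 in the transition state. It reasoned that O3 would become alkoxide-like only as it lost H3. That strong nucleophile should bond to C2 before the pyridine had departed. The forecaster pictured C2-N1 as moderately stretched. It expected O3-C2 to be fairly advanced but clearly longer than a normal single bond.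

Now to the calculation. Both energies and geometries come from OrbMol v2, which is a neural network potential. The potential approximates ωB97M-V/def2-TZVPD. Each electronic energy holds a correction from a small network taught on like steps at the potential's target DFT level. Numbers mean gas-phase electronic energy, counted from the reactant-side minimum; in that minimum the molecules form one complex.

For the step as drawn, the calculation arrives at a barrier of 13.1 kcal/mol. The blind forecast of 12.0 kcal/mol for the barrier came out 1.1 kcal/mol too low. The energy balance of the step comes next, with an energy change of -8.0 kcal/mol, between the path's two minima, the products lying together as one complex. The barrier starts from a single conformer and arrangement of the partners, and a lower one is not ruled out.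

Let us turn to the bonds, beginning with the proton H3. The optimised structures give O3-H3 at 0.99 Å in the path's first minimum. Next come an O3-H3 distance of 1.23 Å in the transition structure and an H3-O6 distance of 1.18 Å at the saddle. Bond orders are Wiberg's, taken from GFN2-xTB. Those two bonds carry a bond order of 0.36 for O3-H3 at the saddle and a bond order of 0.46 for H3-O6. For the acid on the right, the calculation yields H3-O6 at 0.98 Å in the path's last minimum.

Now look at the acetyl carbon, and at the oxygen coming onto it. The saddle point has O3-C2 of length 1.89 Å in the transition structure; the forecast of 1.75 Å for O3-C2 was 0.14 Å too short. The same bond carries a bond order of 0.36 for O3-C2. In the ester, the computed geometry has an O3-C2 distance of 1.37 Å at the product end of the path.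

That leaves C2-N1, which shows a bond order of 0.80 for C2-N1 in the transition state. For comparison, the computation returns C2-N1 of length 1.47 Å at the path's reactant end. Beside it stands a C2-N1 distance of 1.55 Å at the saddle point. The forecast of 1.85 Å for C2-N1 came out 0.30 Å too long. Zero-point energy is not part of the electronic energies, and a hydrogen moves in this step. Not drawn is a hydrogen bond at all three points, from a hydroxyl hydrogen that stays on its atom to O6. The path ends with the pyridine off the carbon, and a shallow adduct in between cannot be ruled out at the reference level.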